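The ring of `COC[C:9]1=[CH:8][CH2:4][S:1](=O)(=O)[C@H:3]1c1ccccc1` has five members. C3 bears the phenyl group and is bonded to S1, which carries two oxygens. C9, next to C3, bears the methoxymethyl group and is doubly bonded to C8. C4 is a methylene end between C8 and S1.

What happens to these atoms? The step is drawn as `COC[C:9]1=[CH:8][CH2:4][S:1](=O)(=O)[C@H:3]1c1ccccc1>>COC/[C:9]([CH:8]=[CH2:4])=[CH:3]/c1ccccc1.O=[S:1]=O`. C4-S1 breaks and C3-S1 breaks. C4-C8 rises to a double bond, C9-C3 rises to a double bond, and C8-C9 drops to a single bond. The step drawn here, read from left to right, is a cheletropic loss of sulfur dioxide from a 3-sulfolene to a diene.

What should this cost? The forecaster reasoned that two strong carbon-sulfur bonds would be traded for only one extra pi bond. The gain in conjugation to the phenyl group should pay back part of that price. The phenyl group on C3 should spread the character developing there as C3-S1 lengthens, and that should lower the barrier against the unsubstituted parent. The methoxymethyl group should change little. The forecaster concluded that the step would be uphill in electronic energy.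

How high is the saddle point? Unless something else is named, an energy here is an electronic energy at ωB97M-V/def2-TZVP on geometries from B3LYP-D3(BJ)/def2-SVP in the gas phase, and a barrier is counted from the reactant at its lowest located minimum. The calculation gives a barrier of 34.9 kcal/mol in electronic energy above the reactant at its lowest located minimum at ωB97M-V/def2-TZVP//B3LYP-D3(BJ)/def2-SVP in the gas phase. The blind forecast of 34.0 kcal/mol for the barrier in electronic energy above the reactant at its lowest located minimum at ωB97M-V/def2-TZVP//B3LYP-D3(BJ)/def2-SVP in the gas phase was 0.9 kcal/mol too low, which counts as a hit.

From where is the climb counted? A second zero exists at the end of the path itself. Here the computed climb is a barrier of 33.8 kcal/mol in electronic energy above the minimum at the reactant end of the path at ωB97M-V/def2-TZVP//B3LYP-D3(BJ)/def2-SVP in the gas phase.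

What does the choice of method do? The same saddle point and minima can be taken to other levels. The barrier in electronic energy above the reactant at its lowest located minimum in the gas phase, always with the saddle point and the minima on both sides as optimised at B3LYP-D3(BJ)/def2-SVP, comes to 19.2 kcal/mol at B3LYP-D3(BJ)/def2-SVP, 24.7 kcal/mol at B3LYP-D3(BJ)/def2-TZVP, 30.1 kcal/mol at ωB97X-D/6-311+G(d,p) and 34.9 kcal/mol at ωB97M-V/def2-TZVP. Two shifts from the geometry's own level can be read on their own. Set against B3LYP-D3(BJ)/def2-SVP, B3LYP-D3(BJ)/def2-TZVP//B3LYP-D3(BJ)/def2-SVP raises the barrier, counted from the reactant at its lowest located minimum, by 5.4 kcal/mol, both in electronic energy in the gas phase. Next, set against B3LYP-D3(BJ)/def2-SVP, ωB97X-D/6-311+G(d,p)//B3LYP-D3(BJ)/def2-SVP raises the barrier, counted from the reactant at its lowest located minimum, by 10.9 kcal/mol, both in electronic energy in the gas phase.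

What do the continuum models add? Going from the gas phase to a conductor-like polarizable continuum model of acetonitrile at B3LYP-D3(BJ)/def2-SVP, in electronic energy, raises the barrier, counted from the reactant at its lowest located minimum, by 2.0 kcal/mol, and going from the gas phase to the SMD (solvation model based on density) continuum model of acetonitrile at B3LYP-D3(BJ)/def2-SVP, in electronic energy, raises the barrier, counted from the reactant at its lowest located minimum, by 1.8 kcal/mol. Going from the gas phase to a conductor-like polarizable continuum model of toluene at B3LYP-D3(BJ)/def2-SVP, in electronic energy, raises the barrier, counted from the reactant at its lowest located minimum, by 1.1 kcal/mol, and going from the gas phase to the SMD (solvation model based on density) continuum model of toluene at B3LYP-D3(BJ)/def2-SVP, in electronic energy, moves the barrier, counted from the reactant at its lowest located minimum, by 0.7 kcal/mol, which counts as about the same.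

Where does the step lead? The step has a 3.7 kcal/mol reaction energy in electronic energy between the minima at the two ends of the path at B3LYP-D3(BJ)/def2-SVP in the gas phase. Its end point shows a 16.5 kcal/mol reaction energy in electronic energy between the minima at the two ends of the path at ωB97M-V/def2-TZVP//B3LYP-D3(BJ)/def2-SVP in the gas phase. The products show an 18.3 kcal/mol reaction energy in electronic energy between the separate, relaxed molecules of the two sides at ωB97M-V/def2-TZVP//B3LYP-D3(BJ)/def2-SVP in the gas phase. The blind forecast of 13.0 kcal/mol for the reaction energy in electronic energy between the separate, relaxed molecules of the two sides at ωB97M-V/def2-TZVP//B3LYP-D3(BJ)/def2-SVP in the gas phase was 5.3 kcal/mol too low.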